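The cyano group of `N#C[c:3]1[cH:7][cH:6]o[cH:4]1` sits on C3, which is bonded to the ring carbons C4 and C7. The ring oxygen joins C4 to C6. In `COC(=O)[C:8](CO)=[CH2:2]`, C8 carries the ester group and a hydroxymethyl group, and C2 is a bare methylene end.

What does the whole step look like? Drawn in full, it is `N#C[c:3]1[cH:7][cH:6]o[cH:4]1.COC(=O)[C:8](CO)=[CH2:2]>>COC(=O)[C@@:8]1(CO)[C@@H:6]2O[C@@H:4]([C:3](C#N)=[CH:7]2)[CH2:2]1`.

The step drawn here, read from left to right, is a Diels-Alder reaction.

Which bonds must change? C6-C8 forms and C4-C2 forms, two new bonds in all. C8-C2 drops to a single bond. C3-C4 drops to a single bond, C6-C7 drops to a single bond, and C7-C3 rises to a double bond. The path taken up here is endo, with the ester carbonyl group s-cis to the C8-C2 double bond.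

How high should the climb be? The forecaster reasoned that a furan ring makes a poor diene because its ring stabilisation must be given up on the way to the transition state. It reasoned that the cyano group on C3 would weaken this diene further. The forecaster expected the two groups on C8 to push the barrier up. The forecaster expected no solvent assistance either.

Where should the step end? The forecaster reasoned that the lost ring stabilisation would cost the adduct too. It reasoned that the new quaternary centre at C8 would add a further cost. The forecaster expected the cyano group on the product alkene to bring little benefit. The electronic energy should favour the adduct all the same.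

What does the climb come to? The setting, unless another is named: electronic energy, ωB97M-V/def2-TZVP//B3LYP-D3(BJ)/def2-SVP, the gas phase, with a barrier measured from the separated molecules. The calculation gives an 18.5 kcal/mol barrier above the separated molecules, in electronic energy at ωB97M-V/def2-TZVP//B3LYP-D3(BJ)/def2-SVP in the gas phase. The blind forecast of 24.5 kcal/mol for the barrier in electronic energy above the separated molecules at ωB97M-V/def2-TZVP//B3LYP-D3(BJ)/def2-SVP in the gas phase lies 6.0 kcal/mol over the calculated value.

Does the starting point of the count matter? The same saddle point also carries a 24.0 kcal/mol barrier above the complex of the two partners, in electronic energy at ωB97M-V/def2-TZVP//B3LYP-D3(BJ)/def2-SVP in the gas phase. Counted from the complex of the two partners the barrier in electronic energy at B3LYP-D3(BJ)/def2-SVP in the gas phase is 8.5 kcal/mol higher than counted from the separated molecules. Keep basis-set superposition in mind: with a double-zeta basis, partners that sit close use each other's basis functions, so the complex and the saddle point both come out a few kcal/mol too low relative to the separated molecules.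

What do other levels make of the same structures? With the saddle point and the minima on both sides kept as optimised at B3LYP-D3(BJ)/def2-SVP, the barrier in electronic energy above the separated molecules in the gas phase comes to 11.2 kcal/mol at B3LYP-D3(BJ)/def2-SVP, 17.0 kcal/mol at B3LYP-D3(BJ)/def2-TZVP, 13.0 kcal/mol at PBE0-D3(BJ)/def2-TZVP and 18.5 kcal/mol at ωB97M-V/def2-TZVP. Set against the level of the geometry, from B3LYP-D3(BJ)/def2-SVP to B3LYP-D3(BJ)/def2-TZVP//B3LYP-D3(BJ)/def2-SVP the barrier, counted from the separated molecules, rises by 5.8 kcal/mol; both barriers are in electronic energy in the gas phase. Likewise, from B3LYP-D3(BJ)/def2-SVP to PBE0-D3(BJ)/def2-TZVP//B3LYP-D3(BJ)/def2-SVP the barrier, counted from the separated molecules, rises by 1.8 kcal/mol; both barriers are in electronic energy in the gas phase.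

Does a continuum medium move the barrier? For acetonitrile, going from the gas phase to a conductor-like polarizable continuum model of acetonitrile at B3LYP-D3(BJ)/def2-SVP, in electronic energy, moves the barrier, counted from the separated molecules, by 0.2 kcal/mol: the two values count as about the same; going from the gas phase to the SMD (solvation model based on density) continuum model of acetonitrile at B3LYP-D3(BJ)/def2-SVP, in electronic energy, moves the barrier, counted from the separated molecules, by 0.6 kcal/mol: the two values count as about the same. For toluene, going from the gas phase to a conductor-like polarizable continuum model of toluene at B3LYP-D3(BJ)/def2-SVP, in electronic energy, moves the barrier, counted from the separated molecules, by 0.2 kcal/mol: the two values count as about the same; going from the gas phase to the SMD (solvation model based on density) continuum model of toluene at B3LYP-D3(BJ)/def2-SVP, in electronic energy, moves the barrier, counted from the separated molecules, by 0.1 kcal/mol: the two values count as about the same.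

Where does the step lead? The path ends with a reaction energy of -8.3 kcal/mol between the minima at the two ends of the path, in electronic energy at ωB97M-V/def2-TZVP//B3LYP-D3(BJ)/def2-SVP in the gas phase. The step also has a reaction energy of -2.8 kcal/mol between the minima at the two ends of the path, in electronic energy at B3LYP-D3(BJ)/def2-SVP in the gas phase. The calculation adds a reaction energy of -15.1 kcal/mol between the separate, relaxed molecules of the two sides, in electronic energy at ωB97M-V/def2-TZVP//B3LYP-D3(BJ)/def2-SVP in the gas phase. The blind forecast of -9.0 kcal/mol for the reaction energy in electronic energy between the separate, relaxed molecules of the two sides at ωB97M-V/def2-TZVP//B3LYP-D3(BJ)/def2-SVP in the gas phase lies 6.1 kcal/mol over the calculated value.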